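In `COC(=O)[C:8](C#N)=[N+:5]=[N-:3].CO[C:4]#[CH:7]>>COC(=O)[C@@:8]1(C#N)[N:5]=[N:3][C:4](OC)=[CH:7]1` the bonds to make are C8-C7 and N3-C4. No bond has to break outright: C8-N5 drops to a single bond, and C7-C4 drops from a triple to a double bond. On the left stands the diazo compound `COC(=O)[C:8](C#N)=[N+:5]=[N-:3]`, whose C8 carries an ester group and a cyano group and is tied to N5, with N3 at the end of that chain. As drawn, N5 bears a formal plus charge and N3 a formal minus charge. Its partner is methoxyacetylene `[CH:7]#[C:4]OC`, whose triple bond C7-C4 has two different ends: C7 bears the one hydrogen and C4 the methoxy group. Three atoms of the diazo compound, C8, N5 and N3, meet two atoms of the alkyne, C7 and C4. Which end goes where can be read off the product `COC(=O)[C@:8]1(C#N)[CH:7]=[C:4](OC)[N:3]=[N:5]1`: C7 is joined to C8, and C4 is joined to N3. So the ring as drawn runs C8, N5, N3, C4, C7 and back to C8, five atoms in all. Every atom of both partners ends up in that ring or on it, so this is a plain addition with nothing thrown away. C8 is now a ring carbon with four different neighbours: the ester group, the cyano group, N5 and C7. C4 keeps its methoxy group and C7 keeps its hydrogen, and the two stand joined by the ring's carbon-carbon double bond. N5 and N3 are drawn with a double bond between them on both sides of the arrow, and the formal charges are gone from the product.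

The calculation takes all this as a single step through one saddle point, at which the ester's carbonyl group is s-trans to the C8-N5 bond and the reacting atoms form a ring of five atoms. How high is that saddle point?

Energies are electronic, at B3LYP-D3(BJ)/def2-SVP; the barrier is counted from the complex of the two partners; each number in a solvent rests on single points at the gas-phase geometries and is set against the gas phase; 0.5 kcal/mol or less counts as about the same. For this step the calculation finds a barrier of 22.9 kcal/mol in the gas phase. The conductor-like model raises the barrier by 1.8 kcal/mol in acetonitrile and raises it by 0.9 kcal/mol in toluene. SMD raises the barrier by 1.4 kcal/mol in acetonitrile and raises it by 0.4 kcal/mol in toluene: the second counts as about the same as in the gas phase. The conductor-like model and SMD lie within 0.5 kcal/mol of each other in the barrier, for each solvent. By charge is meant the IAO charge. The labelled atoms are C8, N5 and N3 of the diazo compound and C7 and C4 of the alkyne; at them C8-C7 and N3-C4 form, C8-N5 drops to a single bond, C7-C4 drops from a triple to a double bond, and N5-N3 is drawn double on both sides. The labelled atoms bear 0.24 e less charge, whatever its sign, at the transition state than at the reactant end of the path. Of every 100 steps computed alike whose labelled atoms bear over 0.10 e less charge, signs aside, at the transition state, acetonitrile in the conductor-like model lowers the barrier in 31, leaves it about the same in 35 and raises it in 34: this step is one of the 34 with the higher barrier; in SMD acetonitrile raises this step's barrier.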